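`CS[C:1](=[S:3])[O:6][C@H:2](CCCOC(C)=O)[CH3:9]>>CS[C:1]([SH:3])=[O:6].CC(=O)OCCC[CH:2]=[CH2:9]`

`CS[C:1](=[S:3])[O:6][C@@H:2](CCc1cccnc1)[CH3:9]>>CS[C:1]([SH:3])=[O:6].c1cncc(CC[CH:2]=[CH2:9])c1`

Taken from left to right as drawn, each of the two reactions is a Chugaev elimination.

The acetoxymethyl member and the 3-pyridyl member share one reacting unit. Each left-hand side is a single molecule in which C1 carries a methylthio group, a double bond to S3 and a single bond to O6. O6 leads on to C2, a carbon that bears the methyl carbon C9 and a side chain, and H9 is one of the hydrogens on C9. Each right-hand side holds two molecules. One of them is the same for both members, `CS[C:1]([SH:3])=[O:6]`, with the former H9 now on S3. The other is a terminal alkene with C2 as its inner and C9 as its outer alkene carbon: `CC(=O)OCCC[CH:2]=[CH2:9]` for the acetoxymethyl member and `c1cncc(CC[CH:2]=[CH2:9])c1` for the 3-pyridyl member. The new bond on the right-hand side is H9-S3, while H9-C9 and C2-O6 break. C9-C2 rises to a double bond, O6-C1 rises to a double bond, and C1-S3 drops to a single bond. The one changed group stands at the end of the side chain on C2: an acetoxymethyl group in the acetoxymethyl member, a 3-pyridyl ring in the 3-pyridyl member. It sits further off from the atoms whose bonds change, on neither such an atom nor next to one. Two methylene units separate it from C2 on the left-hand side and on the right-hand side alike.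

Neither the level nor the medium changes: each number is a reaction energy at B3LYP-D3(BJ)/def2-SVP in the gas phase; two reaction energies within 1.0 kcal/mol of each other are too close to call; otherwise the more negative one is named as the lower; reactants and products keep the structures optimised at B3LYP-D3(BJ)/def2-SVP, where their harmonic frequencies are computed as well; both reaction energies are defined alike: the difference between the separate, relaxed molecules of the two sides, with the left-hand side subtracted; a molecule's zero-point-corrected energy takes in, beside the electronic energy, the energy that its harmonic vibrations keep at absolute zero. In electronic energy the acetoxymethyl member shows a reaction energy of 21.1 kcal/mol, the 3-pyridyl member one of 18.4 kcal/mol: the 3-pyridyl member is lower in reaction energy by 2.7 kcal/mol. The acetoxymethyl member has a reaction energy of 16.1 kcal/mol in the zero-point-corrected energy, the 3-pyridyl member one of 13.3 kcal/mol; the two differ by 2.8 kcal/mol, with the 3-pyridyl member the lower. Subtracting the acetoxymethyl member's reaction energy from the 3-pyridyl member's gives the energy of a formal exchange: the 3-pyridyl member's reaction forwards, the acetoxymethyl member's backwards. The step from electronic energy to the zero-point-corrected energy changes the reaction energy of the acetoxymethyl member by -5.0 kcal/mol and that of the 3-pyridyl member by -5.1 kcal/mol; with its sign, the difference is -2.7 kcal/mol before and -2.8 kcal/mol after the change, 0.1 kcal/mol apart. For 124 counted pairs from 141 reactions of the class, this change of the kind of energy shifts a reaction energy by 5.1 kcal/mol and the difference within a pair by 0.2 kcal/mol, median sizes; in eight pairs out of ten the difference changes by at most 0.4 kcal/mol; ranking is possible in electronic energy for 96 pairs: in the zero-point-corrected energy the ranking comes out the same in 94, opposite in none, too close to call in 2; the pairs counted for the class include this pair. For a pair of the class that was not counted, the difference in electronic energy is kept as the estimate in the zero-point-corrected energy, with 0.4 kcal/mol either way covering eight cases out of ten; in 94 of the 96 ranked pairs the lower member stays the same; single reaction energies are shifted at least twice as much, 5.1 kcal/mol against 0.2 kcal/mol in the median; whether the harmonic treatment is right in itself, these counts do not say. This pair's own difference changes by 0.1 kcal/mol between the two settings, within the rule's 0.4 kcal/mol; and the 3-pyridyl member keeps the lower reaction energy from electronic energy to the zero-point-corrected energy.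

How often such an estimate holds was counted on some computed cases of the class; for further cases it may hold less often.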